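`CCO[C:2]1=[C:1](Cl)[C:5](=[O:3])[C:10](=[O:7])[O:8]1>>CCO[C:2]([C:1](Cl)=[C:5]=[O:3])=[O:8].[C-:10]#[O+:7]`

`CC(C)[C:2]1=[C:1](Cl)[C:5](=[O:3])[C:10](=[O:7])[O:8]1>>CC(C)[C:2]([C:1](Cl)=[C:5]=[O:3])=[O:8].[C-:10]#[O+:7]`

Read from left to right, both reactions drawn here are of one class: each is a loss of carbon monoxide from a furan-2,3-dione to an alpha-oxoketene.

The ethoxy member and the isopropyl member share one skeleton: each reactant is a five-membered ring with one ring oxygen and two adjacent carbonyl groups. Along the ring, O8 is bonded to C10, C10 to C5, C5 to C1, C1 to C2, and C2 to O8. C10 carries the carbonyl oxygen O7, C5 carries the carbonyl oxygen O3, and C1 carries a chlorine atom. The ring's carbon-carbon double bond joins C1 and C2. In both members two bonds break, O8-C10 and C10-C5, and no bond forms between atoms that were apart. These two breaks cut C10 out of the ring. An open chain remains, in which O8-C2 rises to a double bond, C1-C2 drops to a single bond, and C5-C1 rises to a double bond; in the fragment that leaves, C10-O7 rises to a triple bond. The one group that differs stands on C2: an ethoxy group, joined through its oxygen, in the ethoxy member, and an isopropyl group, joined through its central carbon, in the isopropyl member. Neither breaking bond ends on C2; C2 is the neighbour of O8, one end of the O8-C10 bond. The products of each member are the alpha-oxoketene and carbon monoxide, made up of C10 and O7.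

Every barrier below is computed at B3LYP-D3(BJ)/def2-SVP in the gas phase; both members' barriers are counted from the reactant at its lowest located minimum; a gap is called only where it is larger than 1.0 kcal/mol; each structure is optimised at B3LYP-D3(BJ)/def2-SVP, and the harmonic frequencies are computed on it at the same level; zero-point-corrected means that the zero-point energy of the harmonic vibrations is added to the electronic energy.

The ethoxy member comes to a barrier of 20.8 kcal/mol in electronic energy, the isopropyl member to one of 30.7 kcal/mol; the ethoxy member's is the lower by 9.9 kcal/mol.

The barriers in the zero-point-corrected energy are 18.3 kcal/mol for the ethoxy member and 27.9 kcal/mol for the isopropyl member; the gap is 9.6 kcal/mol, and the lower barrier is the ethoxy member's.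

The barriers move by -2.5 kcal/mol for the ethoxy member and by -2.8 kcal/mol for the isopropyl member between electronic energy and the zero-point-corrected energy; taken as the isopropyl member's barrier less the ethoxy member's, the gap is +9.9 kcal/mol in electronic energy and +9.6 kcal/mol in the zero-point-corrected energy, a move of 0.3 kcal/mol.

Taking the counted pairs of the class together, 345 pairs of 238 reactions, 2.8 kcal/mol is the median size of a barrier's move and 0.1 kcal/mol that of a gap's; eight of ten gaps move by 0.2 kcal/mol or less; where the gap is called in electronic energy, in 196 pairs, the order holds in the zero-point-corrected energy in 191, turns in none and is too close to call in 5; this pair is among those counted.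

Where a further pair of the class comes in, the gap in electronic energy carries over to the zero-point-corrected energy as it is, within 0.2 kcal/mol in eight cases of ten; a single barrier is another matter: its median move, 2.8 kcal/mol, is at least twice the gap's, 0.1 kcal/mol; what is counted is what the change of the kind of energy does to a pair's gap, not the error of the harmonic treatment.

For this pair the gap's move is 0.3 kcal/mol: beyond the 0.2 kcal/mol that covers eight cases of ten; the ethoxy member has the lower barrier in electronic energy and in the zero-point-corrected energy alike: the order holds.

How often such an estimate holds was counted on some computed cases of the class; for further cases it may hold less often.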